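Take nothing on trust, and start at the reactant end of the path, where two separate molecules stand and no new bond exists. The drawing states the whole step: `[N-:5]=[N+:2]=[O:4].CCCC[C:8]#[CH:7]>>CCCC[c:8]1[o:4][n:2][n:5][cH:7]1`. The step drawn here, read from left to right, is a 1,3-dipolar cycloaddition of nitrous oxide to an alkyne.

Check the labels one by one. Nitrous oxide is a chain of three atoms, with N5 at one end, N2 in the middle and O4 at the other end; as drawn, N5 bears the negative formal charge and N2 the positive one. The alkyne has a triple bond between C7 and C8. C7 is the terminal carbon and keeps its hydrogen on both sides of the arrow. C8 bears the butyl chain, and it keeps that chain on both sides of the arrow as well. Two bonds form: O4-C8 and N5-C7. Nothing is drawn as breaking, and no atom leaves. Read the product around its ring and the atoms come in the sequence O4, N2, N5, C7, C8, with C8 joined back to O4. The drawn product has a five-membered ring and carries no formal charges. O4-N2, N2-N5 and C8-C7 stand on both sides of the arrow, now as ring bonds. So the butyl chain ends up on the ring carbon next to oxygen, and the hydrogen on the ring carbon next to nitrogen.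

A caution on the numbers: the setting, unless another is named: electronic energy, B3LYP-D3(BJ)/def2-SVP, the gas phase, with a barrier measured from the complex of the two partners. The bond orders are of Wiberg's kind, in the IAO basis.

Which distances separate O4 from C8 and N5 from C7, and what energy goes with them? 2% of the way along the stretch of the path in which the bonds change, the electronic energy at B3LYP-D3(BJ)/def2-SVP in the gas phase lies 16.7 kcal/mol above the complex of the two partners; O4-C8 measures 2.43 Å (bond order 0.06), N5-C7 measures 2.37 Å (0.08).

Where does the transition state lie? The transition state comes at 32% of the stretch of the path in which the bonds change.

How far have the new bonds come there? The two forming bonds have made 26% of their change in bond order at the transition state, on average: by that measure (under 40% early, over 60% late) it is early; where it lies on the way, in per cent of the stretch, is another measure.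

How high is that transition state? The calculation finds a barrier that comes to 26.2 kcal/mol in electronic energy above the complex of the two partners at B3LYP-D3(BJ)/def2-SVP in the gas phase. Beside it stands a barrier that comes to 30.6 kcal/mol in electronic energy above the complex of the two partners at ωB97M-V/def2-TZVP//B3LYP-D3(BJ)/def2-SVP in the gas phase.

Along the path the bonds change in one stage.

What have O4-C8 and N5-C7 become at the next point worth checking? 97% of the way along the stretch of the path in which the bonds change, the electronic energy at B3LYP-D3(BJ)/def2-SVP in the gas phase lies 32.7 kcal/mol below the complex of the two partners; O4-C8 measures 1.44 Å (bond order 1.07), N5-C7 measures 1.40 Å (1.21).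

The path goes on beyond the point at 97% of that stretch: the energy there is still 9.7 kcal/mol above the minimum at the product end of the path. The step carries a -42.4 kcal/mol reaction energy in electronic energy between the minima at the two ends of the path at B3LYP-D3(BJ)/def2-SVP in the gas phase.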